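`CC(=O)OC[C:3]1=[CH:5][C@H:6](C)[S:2](=O)(=O)[CH2:1]1`

Two bonds have to break here, C6-S2 and C1-S2, and both are bonds to the same sulfur atom, S2. C6-C5 rises to a double bond, C3-C1 rises to a double bond, and C5-C3 drops to a single bond. The five-membered ring of the acetoxymethyl member, `CC(=O)OC[C:3]1=[CH:5][C@H:6](C)[S:2](=O)(=O)[CH2:1]1`, opens, sulfur dioxide departs, and an open chain with two carbon-carbon double bonds remains. The methyl member, `C[C:3]1=[CH:5][C@@H:6](C)[S:2](=O)(=O)[CH2:1]1`, undergoes the same bond changes and differs in one group alone, the one on C3.

C3 holds no bond to S2. It is bonded to C1, one end of a breaking bond, and to C5, whose neighbour C6 is the end of the other. The varied group thus stands next to an atom that loses a bond, and one atom further from the other such atom. How high is the barrier in each member? What do C1-S2, beside the varied group, and the remote C6-S2 look like at each transition state? How evenly do the two breaking bonds change, and where does the step end?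

On the energies, what follows is electronic energy at ωB97M-V/def2-TZVP on geometries from B3LYP-D3(BJ)/def2-SVP in the gas phase wherever nothing else is named, with each barrier counted from the reactant at its lowest located minimum. In the calculation, going from the acetoxymethyl member to the methyl member raises the barrier in electronic energy above the reactant at its lowest located minimum at ωB97M-V/def2-TZVP//B3LYP-D3(BJ)/def2-SVP in the gas phase by 2.4 kcal/mol, from 30.7 kcal/mol to 33.1 kcal/mol. Beside that pair of barriers stands a second pair: the barrier in electronic energy above the reactant at its lowest located minimum at B3LYP-D3(BJ)/def2-SVP in the gas phase for the acetoxymethyl member, 16.2 kcal/mol, is lower than that for the methyl member, 19.8 kcal/mol.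

Now the saddle points, taken bond by bond. The bond beside the varied group is the one to look at next. In the optimised structures, C1-S2 at the transition state of the acetoxymethyl member, 2.22 Å, is longer than that bond at the transition state of the methyl member, 2.12 Å. For the remote bond across the ring, C6-S2 at the transition state of the acetoxymethyl member, 2.40 Å, is shorter than that bond at the transition state of the methyl member, 2.47 Å. The two distances can also be set against each other inside each member. For the acetoxymethyl member, C1-S2 at the transition state of the acetoxymethyl member, 2.22 Å, is shorter than C6-S2, 2.40 Å; for the methyl member, C6-S2 at the transition state of the methyl member, 2.47 Å, is longer than C1-S2, 2.12 Å.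

How far the bonds have changed is a matter of bond order, and by bond order is meant the Wiberg bond order in the IAO basis, at B3LYP-D3(BJ)/def2-SVP. The calculation places one bond ahead in one member: at the transition state of the methyl member, C6-S2 is further along than C1-S2. Across the pair of members, the mean share of their change in bond order that the two breaking bonds have made at the transition state of the acetoxymethyl member, 54%, and that at the transition state of the methyl member, 52%, are about the same. On the evenness of the change, the synchronicity at the transition state of the methyl member, 0.79, is smaller than that at the transition state of the acetoxymethyl member, 0.87. On the path as a whole, the transition state is central in both members. At the end of the step, the reaction energy in electronic energy between the separate, relaxed molecules of the two sides at ωB97M-V/def2-TZVP//B3LYP-D3(BJ)/def2-SVP in the gas phase for the acetoxymethyl member, 17.7 kcal/mol, and that for the methyl member, 17.9 kcal/mol, are about the same.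

Back at the transition state, which distance goes along with the barrier in this pair?

In this pair the lower barrier in electronic energy above the reactant at its lowest located minimum at ωB97M-V/def2-TZVP//B3LYP-D3(BJ)/def2-SVP in the gas phase goes with the shorter C6-S2 distance at the transition state.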